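What is attached to the reacting atoms in this step, and which bonds are new once it is over?

Start with the groups in the reaction as drawn, `Fc1ccc([C:8]#[N+:3][O-:6])cc1.C[C:4]#[C:2]C(F)(F)F>>C[c:4]1[o:6][n:3][c:8](-c2ccc(F)cc2)[c:2]1C(F)(F)F`: C8 carries a benzene ring with a fluorine atom para to it, C4 carries a methyl group, and C2 carries a trifluoromethyl group. The step drawn here, read from left to right, is a 1,3-dipolar cycloaddition of a nitrile oxide to an alkyne.

The left side holds two molecules. The nitrile oxide `[O-:6][N+:3]#[C:8]c1ccc(F)cc1` has a chain of three atoms, with C8 triple-bonded to N3, a formal positive charge on N3, and a formal negative charge on O6, whose only bonded neighbour is N3. The alkyne `C[C:4]#[C:2]C(F)(F)F` has its triple bond between C4 and C2, and neither of these carbons carries a hydrogen atom.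

The right side holds one molecule, `C[c:4]1[o:6][n:3][c:8](-c2ccc(F)cc2)[c:2]1C(F)(F)F`, and every atom of the two molecules on the left is in it. Its ring has five atoms, in the order O6, N3, C8, C2, C4, and C4 closes back onto O6. Two bonds are new: C8-C2 joins the carbon of the nitrile oxide to the alkyne carbon bearing the trifluoromethyl group, and O6-C4 joins the oxygen to the alkyne carbon bearing the methyl group. No bond breaks as drawn. C8-N3 and C2-C4, each triple on the left, stand as ring bonds on the right, and the formal charges on N3 and O6 are gone. Each of C8, C2 and C4 has two bonded neighbours on the left and three on the right, while O6 has one on the left and two on the right.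

A reaction energy is the difference between the separate, relaxed molecules of the two sides; the geometries come from B3LYP-D3(BJ)/def2-SVP and stay the same at both levels; electronic energies in the gas phase are used throughout.

The reaction energy of this step is -76.0 kcal/mol at B3LYP/def2-SVP, -83.9 kcal/mol at B3LYP-D3(BJ)/def2-SVP: the reaction energy shifts by -7.9 kcal/mol.

For this class (231 counted steps), the shift has its median at -7.0 kcal/mol; -8.5 kcal/mol to -5.4 kcal/mol holds eight of ten; among those counted, this step lies inside that span.

For a further step in this class, the estimate of the reaction energy at B3LYP-D3(BJ)/def2-SVP is the value at B3LYP/def2-SVP less 7.0 kcal/mol, give or take 1.6 kcal/mol (how far that span reaches from its median); the margin tells how well the one level can stand in for the other in this class, not how accurate either is.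

This step by the rule: -76.0 kcal/mol less 7.0 kcal/mol comes to -83.0 kcal/mol; at B3LYP-D3(BJ)/def2-SVP the calculation gives -83.9 kcal/mol; the difference, 0.9 kcal/mol, is inside the margin.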